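On seeing the two structures, the forecaster thought of the negatively charged oxygen of one molecule reaching for the unsubstituted end of the other's double bond. The forecaster reasoned that the two cyano groups would pull electron density away from that methylene end. It reasoned that the oxygen should be the most nucleophilic site on offer, so the oxygen-carbon contact should be the dominant one. The carbon-carbon contact was expected to trail, because one of its carbons carries both cyano groups and the other should feel the tert-butyl group on the neighbouring nitrogen.

What would that mean for the geometry of the saddle point? The forecaster expected a short distance for the oxygen-carbon bond and a long one for the carbon-carbon bond. It reasoned that negative charge should gather on the carbon bearing the cyano groups.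

Where on the path would the saddle point sit? The forecaster argued that one bond would still be unformed and the ring still open, so the transition state should come early.

How high would the climb be? The forecaster expected the cyano groups to bring the barrier of such an addition down. It thought that counting from the complex of the two molecules would remove part of the entropic cost, while the pyramidalizing nitrogen with its tert-butyl group should add something back. That was the reasoning from which its value for the free-energy barrier was guessed.

Now the structures themselves, with names for what follows: partner A is `[CH2:1]=[N+:3]([O-:7])C(C)(C)C`, which bears C1, N3 and O7, and partner B is `[CH2:6]=[C:9](C#N)C#N`, which bears C6 and C9. The whole change is written as `CC(C)(C)[N+:3](=[CH2:1])[O-:7].N#C[C:9](C#N)=[CH2:6]>>CC(C)(C)[N:3]1[CH2:1][C:9](C#N)(C#N)[CH2:6][O:7]1`. As drawn, C1-C9 forms and O7-C6 forms, and the product `CC(C)(C)[N:3]1[CH2:1][C:9](C#N)(C#N)[CH2:6][O:7]1` holds a ring of five atoms made of C1, N3, O7, C6 and C9. The double bond C1-N3 drops to a single bond, and C9-C6 drops to a single bond as well.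

The question of geometry begins with the carbon-carbon contact. The optimised saddle point has a C1-C9 distance of 2.42 Å at the transition state. On this length, the forecast of 2.75 Å for C1-C9 is 0.33 Å longer than the calculated value.

The oxygen-carbon contact is next. In the same structure the calculation finds an O7-C6 distance of 1.67 Å. The forecast of 1.95 Å for O7-C6 is 0.28 Å longer than the calculated value. For scale, the two bonds of the finished ring are a C1-C9 distance of 1.59 Å at the product end of the path and an O7-C6 distance of 1.42 Å.

How far has each bond come, counted in something other than distance? A convention is needed here: by bond order is meant the Wiberg bond order in the IAO basis, by charge the IAO charge, at B3LYP-D3(BJ)/def2-SVP. On that measure O7-C6 has made 64% of its change in bond order at the transition state, and C1-C9 has made 24% of its change in bond order. The saddle point also shows a C1-N3 bond order of 1.53 and a C9-C6 bond order of 1.20. Electron density has moved between the molecules too: partner A has given up 0.29 e of charge at the transition state. Along the whole route the path has a single stage.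

What is the mean of the two forming bonds, and where does it put the saddle point? Computed over both, on average the two forming bonds stand at 44% of their change in bond order at the transition state. As to the place on the path, the blind forecast that the transition state would be early does not hold: the saddle point is central.

The energy remains, and it needs its own convention: the level is ωB97M-V/def2-TZVP//B3LYP-D3(BJ)/def2-SVP in the gas phase and the energies are given in free energy (low modes after Grimme, 1 M), unless something else is named; a barrier is counted from the complex of the two partners. The ring closure comes with a reaction energy of -13.9 kcal/mol in free energy (low modes after Grimme, 1 M) between the minima at the two ends of the path at ωB97M-V/def2-TZVP//B3LYP-D3(BJ)/def2-SVP in the gas phase. For the climb to the saddle point the calculation gives a barrier in free energy (low modes after Grimme, 1 M) above the complex of the two partners at ωB97M-V/def2-TZVP//B3LYP-D3(BJ)/def2-SVP in the gas phase that comes to 9.6 kcal/mol. Regarding that height, the blind forecast of 11.0 kcal/mol for the barrier in free energy (low modes after Grimme, 1 M) above the complex of the two partners at ωB97M-V/def2-TZVP//B3LYP-D3(BJ)/def2-SVP in the gas phase lies 1.4 kcal/mol over the calculated value and counts as a hit.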